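The bonds to be made and broken are read off `CC1(C)C(=O)c2ccc(C#N)cc2[C@@H](NC(=O)c2ccc(Cl)cc2Cl)[C@@H]1[OH:3].CC(C)[C:5](=O)[n+:8]1ccc(N2CCCC2)cc1.CC(=O)[O-:2]>>CC(C)[C:5](=O)[O:3][C@H]1[C@H](NC(=O)c2ccc(Cl)cc2Cl)c2cc(C#N)ccc2C(=O)C1(C)C.CC(=O)[OH:2].c1c[n:8]ccc1N1CCCC1`: O3-C5 and H3-O2 form, and C5-N8 and O3-H3 break. The step is an acyl transfer from an acyl pyridinium ion to an alcohol, with a carboxylate taking the proton.

The substrate carries its hydroxyl group on a six-membered ring, which is fused to a benzene ring bearing the cyano group. O3 is the oxygen of that hydroxyl group. The carbon bearing O3 has two ring neighbours: the carbon with the amide nitrogen and the carbon with two methyl groups. The amide nitrogen carries a benzoyl group with two chlorine atoms. C5 is the carbonyl carbon of the isobutyryl group, and it is bonded to N8, the ring nitrogen with the formal positive charge. The pyrrolidine ring stands on the carbon opposite N8. O2 is an oxygen of the acetate, which has the formal negative charge. In the products C5 is bonded to O3, the former H3 is bonded to O2, and N8 is a neutral ring nitrogen. The cyano group, the ring ketone and the amide keep their bonds as drawn.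

What, then, does the saddle point look like? How long is the new contact between O3 and C5? For this contact the calculation returns O3-C5 of length 2.08 Å at the saddle, set beside O3-C5 measuring 1.37 Å at the path's product end. How long is the bond between C5 and N8 that has to break? The computed pair is C5-N8 measuring 1.47 Å at the reactant end of the path and C5-N8 measuring 1.51 Å in the transition state. And where does H3 stand between the two oxygens? The computed structure shows O3-H3 at 1.37 Å in the transition state and H3-O2 measuring 1.09 Å at the transition state. Beside these come O3-H3 measuring 1.02 Å at the path's reactant end and H3-O2 measuring 0.98 Å at the path's product end.

Turning to the bonds themselves, GFN2-xTB yielded the Wiberg bond orders. What bond orders do the four carry at the transition state? Around C5 the calculation returns a bond order of 0.26 for O3-C5 at the saddle and a bond order of 0.87 for C5-N8. Around H3 the computed values are a bond order of 0.22 for O3-H3 and a bond order of 0.60 for H3-O2.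

How large is the barrier, and where does the step end? Energies are gas-phase electronic energy, measured from the path's first minimum; at the start of the path the molecules form a single complex. The origin of energies and structures is a neural network potential named OrbMol v2. The potential imitates ωB97M-V with def2-TZVPD. Every electronic energy includes a correction from a small network taught on related steps at the potential's target DFT level. For this step the calculation yields an activation barrier of 6.1 kcal/mol. The computed energies of the two sides give an energy change of -8.9 kcal/mol between the two end minima, the products lying together as one complex. Only one starting conformer and arrangement of the partners was followed. The electronic energies include no zero-point energy, while a hydrogen moves in this step. The path ends with the pyridine off the carbon, and a shallow adduct in between cannot be ruled out at the reference level.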